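`CO[C@@H:6]([O:4][CH:9]=[CH2:2])[CH:7]=[CH2:1]>>CO/[CH:6]=[CH:7]\[CH2:1][CH2:2][CH:9]=[O:4]` The reactant as drawn is an allyl vinyl ether whose central carbon also carries a methoxy group; the product is an open-chain aldehyde with a methyl enol ether at the other end. One carbon-carbon bond forms, C2-C1, and one carbon-oxygen bond breaks, O4-C6, while the two double bonds shift to C6-C7 and C9-O4. The reacting atoms form a ring of six atoms at the transition state, of boat shape.

The IAO charges on the labelled atoms, at B3LYP-D3(BJ)/def2-SVP, in e, each at the reactant end of the path, at the transition state and at the product end: C2 -0.38, -0.36, -0.29; C9 0.06, 0.15, 0.28; O4 -0.36, -0.48, -0.38; C6 0.27, 0.20, 0.06; C7 -0.15, -0.20, -0.21; C1 -0.28, -0.21, -0.23.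

O4 is the ether oxygen between the vinyl group and the carbon that bears the methoxy group, and it ends as the aldehyde oxygen; in the calculation, the largest shift toward negative charge among the labelled atoms on the way to the transition state is O4's: 0.12 e.

Bond by bond, the Wiberg order (IAO basis, at B3LYP-D3(BJ)/def2-SVP) at the reactant end of the path, the transition state, the product end: C2-C1 0.00, 0.26, 0.99; O4-C6 0.91, 0.29, 0.00; C9-O4 1.05, 1.42, 1.93; C6-C7 0.99, 1.32, 1.84; C2-C9 1.88, 1.53, 1.00; C7-C1 1.98, 1.58, 1.03.

O4-C6 is the link from the vinyl oxygen to the methoxy-bearing carbon, and C2-C1 joins the two terminal methylene carbons of the vinyl groups. By the computed bond orders, among the bonds that form or break the one furthest along at the transition state is O4-C6, which breaks, at 68% of its change in bond order; the one least far along is C2-C1, which forms, at 26%.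

The synchronicity at the transition state is 0.55: it is counted only over the bonds that form or break (C2-C1 and O4-C6), not over those that only change their order, and 1 would mean that all of them have gone through the same share of their change in bond order.

In the mode that belongs to the single imaginary frequency of 338i cm-1 at the transition state, C2-C1 and O4-C6 share the stretching of the two forming and breaking bonds about evenly: 51% and 49%.

Reactant end of the path, transition state, product end: in that order, the sum of the Wiberg orders of the changing bonds that end at one atom: O4 (O4-C6 and C9-O4): 1.96, 1.71, 1.93, the transition state's the lowest of the three.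

For this shift of the vinyl ether to the aldehyde, the calculation gives a 32.9 kcal/mol barrier in electronic energy above the reactant at its lowest located minimum at ωB97M-V/def2-TZVP//B3LYP-D3(BJ)/def2-SVP in the gas phase.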